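Start with what stays the same: every bond in the drawing you begin from is present in the drawing you end at, and the two drawings are alike atom for atom. Nothing is made or broken, and the only thing that changes is where one ring sits relative to its neighbour. Two cases are in front of you today. The first is `O=c1c(Cl)n[c:6](Cl)[c:7](-[c:2]2[c:1]([CH3:8])ccc[cH:5]2)[n:3]1-[c:4]1ccccc1`, molecule A, and the bond to watch is C2-C7. The second is `COc1ccc(-c2nn[c:12](-[c:10]3cc(Cl)c[cH:13][c:11]3-[c:15]3[n:9](C)nc[cH:14]3)o2)cc1OC`, molecule B, and the bond to watch is C11-C15. The step, each time, is a rotation about the bond between two aromatic rings, by way of the flat form. Where do the figures in this lecture come from? The origin of both energies and geometries is a neural network potential named OrbMol v2.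

What is alike at the moving part? In each molecule the axis is a single bond between ring atoms, one end of it sits in a benzene ring, and the other end sits in a ring that holds nitrogen. Each axis also has four neighbouring ring atoms, a pair at either end, and those four are what you look at first. What differs there? The partner ring: C7 belongs to a pyrazinone ring, whereas C15 belongs to a pyrazole ring.

Take molecule A first, and put your finger on the axis. Next to the axis of molecule A, C5 bears a hydrogen, C1 bears a methyl group, N3 bears an aryl ring and C6 bears a chlorine. Going through the plane brings C1 of molecule A past N3 and C5 past C6. The twist about C2-C7 of molecule A is about 85° before the turn, 16° in the transition structure and about 75° after the turn. On the edge where C1 of molecule A faces N3, the closest contact at the transition state is H8···C4 at 2.50 Å. The group joined through N3-C4 of molecule A turns as well. Further out on the pyrazinone ring you can read a carbonyl oxygen and a second chlorine.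

Now move to molecule B, where the benzene ring carries a chlorine opposite C11, and C12 sits in an oxadiazole ring that holds a further benzene ring with a pair of methoxy groups. Of the four atoms beside the axis of molecule B, N9 bears a methyl group, C14 bears a hydrogen, C10 bears an aryl ring and C13 bears a hydrogen. In the flat form of molecule B C10 lines up with C14, and C13 with N9. The angle between the two ring planes of molecule B moves from about 60° through 5° at the saddle point to about 60°. At the saddle point, where C10 of molecule B meets C14, C12···H14 is down to 2.33 Å. The group joined through C12-C10 of molecule B turns as well.

How faithful are these figures? The potential imitates ωB97M-V/def2-TZVPD. You now have both turns on the page, each with its start, its saddle point and its end, and you can go on to the energies. The zero is the starting form, with gas-phase electronic energy. Read off a 31.6 kcal/mol barrier for molecule A and an 11.0 kcal/mol barrier for molecule B. A single starting conformer stands behind each barrier. End minus start of molecule A is 0.1 kcal/mol, too little to call one the lower. The end minus the start of molecule B is 0.0 kcal/mol, too little to call one the lower. How far apart do the two cases stand? From molecule B to molecule A the barrier goes up by 20.6 kcal/mol. What sits inside that figure, beyond the four atoms at each axis? These molecules differ in more than the groups next to the axis. How far did the search go? Each molecule has one located transition state here, and more may exist.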